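`C[Si:8](C)(C)[C@H:2]1[CH:7]=[CH:1][CH:3]=[C:6]1C(=O)C(F)(F)F`

The reactant carries a trimethylsilyl group on ring carbon C2, which also bears one hydrogen, and a trifluoroacetyl group on the neighbouring ring carbon C6. The reaction as drawn is `C[Si:8](C)(C)[C@H:2]1[CH:7]=[CH:1][CH:3]=[C:6]1C(=O)C(F)(F)F>>C[Si:8](C)(C)[C@@H:7]1[CH:2]=[C:6](C(=O)C(F)(F)F)[CH:3]=[CH:1]1`. As drawn, from left to right, this step is a [1,5]-sigmatropic shift of a silyl group around a cyclopentadiene ring.

The ring of the reactant has five carbon atoms. Read from the silylated carbon, it runs C2, C7, C1, C3, C6 and back to C2. C2 is the one ring carbon outside the two double bonds, and its three heavy neighbours are Si8, C6 and C7. The double bonds of the reactant are C7-C1 and C3-C6. C7, C1 and C3 each bear one hydrogen, and C6 bears the carbonyl carbon of the trifluoroacetyl group. Si8 holds three methyl groups, and all three stay on it in the step. C7 is the ring neighbour of C2 on the side away from the acyl-bearing C6, and this is the carbon that receives the silicon. Si8-C2 breaks and Si8-C7 forms. C7-C1 drops to a single bond, and C3-C6 drops to a single bond. C2-C6 rises to a double bond, and C1-C3 rises to a double bond. The bonds of the trifluoroacetyl group and its link to C6 stand outside this list of changes.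

The product has C7 as its one ring carbon outside the double bonds, bearing Si8 and one hydrogen, and its new double bonds are C2-C6 and C1-C3. The silyl and trifluoroacetyl groups, neighbours in the reactant, now stand on ring carbons with C2 between them.

Both barriers are electronic energies in the gas phase, counted from the reactant at its lowest located minimum, on geometries from B3LYP-D3(BJ)/def2-SVP. Between B3LYP-D3(BJ)/def2-SVP and B3LYP-D3(BJ)/def2-TZVP this step's barrier moves by +0.6 kcal/mol: from 13.5 kcal/mol to 14.1 kcal/mol. For that change the class's median is -0.1 kcal/mol over 212 steps computed alike; eight of ten lie between -0.5 kcal/mol and +0.3 kcal/mol; this step lies over the upper end of that span. Between B3LYP-D3(BJ)/def2-SVP and B3LYP-D3(BJ)/def2-TZVP the class's median move is small, -0.1 kcal/mol: on a next step of this class computed alike it is the allowance that counts: 0.4 kcal/mol around the barrier at B3LYP-D3(BJ)/def2-SVP with the median added, as in eight of ten or more of these steps. For this step the sum is 13.4 kcal/mol and the barrier at B3LYP-D3(BJ)/def2-TZVP 14.1 kcal/mol: 0.7 kcal/mol apart, outside the allowance.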